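What exactly changes in this step, atom by atom, when the two molecules on the left become the one on the right?

Let us take it slowly, starting from the drawing: `CC(C)[CH:7]=[C:2]=O.CC(C)[CH:9]=[C:6]=O>>CC(C)[C@@H:7]1[C:2](=O)[C@@H:9](C(C)C)[C:6]1=O`. Each of C7 and C9 bears an isopropyl group, and each of C2 and C6, right next to them, bears a doubly bonded oxygen.

As drawn, from left to right, this step is a [2+2] cycloaddition of two ketenes to a cyclobutane-1,3-dione.

The two molecules on the left are one and the same compound, told apart only by their labels. In one of them, C7 is doubly bonded to C2, and C2 is doubly bonded to its oxygen. In the other, C9 and C6 stand in that same arrangement. On the right stands a single molecule built around a four-membered carbon ring, with the ring atoms in the order C7, C2, C9, C6. Two bonds form between the partners, and each joins a carbon bearing an isopropyl group to a carbon bearing an oxygen: C7-C6 is one new bond and C2-C9 is the other. The double bond C7-C2 drops to a single bond, and the double bond C9-C6 drops to a single bond. The two oxygen-bearing carbons end up opposite each other across the ring. C7 and C9 are stereocentres on the right, each drawn with a defined configuration.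

Each reaction energy is the difference between the separate, relaxed molecules of the two sides: what the product side has, less what the reactant side has; in this class two molecules become one; geometries, harmonic frequencies and energies are all computed at B3LYP-D3(BJ)/def2-SVP in the gas phase. The correction of this step is +3.7 kcal/mol: its reaction energy is -32.5 kcal/mol in electronic energy and -28.8 kcal/mol with zero-point energy. The correction is a change in zero-point energy, the energy that every vibration keeps even at absolute zero: two molecules end as one, so free motion has turned into further vibrations, and the product side holds more zero-point energy. Across all classes, over 22,029 computed steps in which two molecules become one (none larger than 28 non-hydrogen atoms), +4.5 kcal/mol is the median correction, and from +3.4 kcal/mol to +5.6 kcal/mol lie four in five; where no class is known, add 4.5 kcal/mol to the electronic reaction energy and keep a margin of 1.1 kcal/mol. That margin comes from the classes counted, most of them cycloadditions, and holds less often outside them. The 52 steps counted for this class have their median correction at +3.4 kcal/mol, and four in five of the corrections lie between +3.2 kcal/mol and +3.7 kcal/mol; the step told here stands at the upper end of that range. Knowing the class sharpens the estimate: add 3.4 kcal/mol to the electronic reaction energy of a further step to reach the one with zero-point energy, margin 0.3 kcal/mol, as far as that range reaches from the median; the margins told here describe the correction's spread, not the reaction energy's accuracy. On this step, by the count of molecules alone, -32.5 kcal/mol plus 4.5 kcal/mol gives -28.0 kcal/mol, 0.8 kcal/mol from the computed -28.8 kcal/mol: inside the count's margin of 1.1 kcal/mol. By the class's rule the estimate is -32.5 kcal/mol plus 3.4 kcal/mol, or -29.1 kcal/mol: a gap of 0.3 kcal/mol to the computed -28.8 kcal/mol, inside that rule's margin of 0.3 kcal/mol; here the class's rule comes nearer.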